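Read the bonds off `CC(C)O/[C:6]([CH:5]=[CH2:1])=[CH:9]/[CH:7]=[C:4]=O>>CC(C)O[C:6]1=[CH:5][CH2:1][C:4](=O)[CH:7]=[CH:9]1`: C4-C1 has to be made, no bond has to be broken outright, and C7-C9, C6-C5, C4-C7, C9-C6 and C5-C1 change order. The step drawn here, read from left to right, is a six-electron ring closure of a dienylketene to a cyclohexa-2,4-dienone. The reactant is an open chain of six carbons, running C1, C5, C6, C9, C7, C4, with a double bond from C1 to C5, a single bond from C5 to C6, a double bond from C6 to C9, a single bond from C9 to C7, and a double bond from C7 to C4. C4 carries a second double bond, to oxygen, and C7, C4 and that oxygen are the ketene unit. C1 is the methylene end of a vinyl group, with two hydrogens, while C5, C9 and C7 carry one hydrogen each. C6 carries an isopropoxy group, joined through its oxygen, and that group is drawn the same on both sides of the arrow. The two ends of the chain, C1 and C4, are the atoms that join. C4-C1 forms and closes the ring. C5-C1 drops to a single bond, and C6-C5 rises to a double bond. C9-C6 drops to a single bond, and C7-C9 rises to a double bond. C4-C7 drops to a single bond. No hydrogen moves from one atom to another. New in the product is a six-membered all-carbon ring, in which C1 is a ring methylene and C4 is a ketone carbon bonded to C1 and C7, with C6 an enol ether carbon. Both barriers are electronic energies in the gas phase, counted from the reactant at its lowest located minimum, on geometries from B3LYP-D3(BJ)/def2-SVP. This step's barrier is 14.9 kcal/mol at B3LYP/def2-SVP and 13.1 kcal/mol at B3LYP-D3(BJ)/def2-SVP: it moves by -1.8 kcal/mol. Over 66 steps of the class, computed alike, that change has a median of -1.8 kcal/mol; its middle eight tenths run from -3.5 kcal/mol to -1.3 kcal/mol: this step lies inside that span. Add the class's median to a barrier at B3LYP/def2-SVP: in eight of ten or more of these steps the sum lay within 1.7 kcal/mol of the barrier at B3LYP-D3(BJ)/def2-SVP; on a next step of the class allow for as much. For this step too the sum came within the allowance: 13.1 kcal/mol, 0.0 kcal/mol from its barrier at B3LYP-D3(BJ)/def2-SVP; taken as it is, the barrier at B3LYP/def2-SVP misses that at B3LYP-D3(BJ)/def2-SVP by 1.8 kcal/mol; this step is itself among the 66 steps counted.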